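`C[n:7]1[n:6][n:1][c:3](C2CCCC2)[n:4]1`

So, what do we have on the board? A methyl group sits on N7 and a cyclopentyl group on C3, with N4 between those two atoms. N6 and N1 carry no group at all. The ring is five-membered, with four nitrogens and one carbon: `Cn1nnc(C2CCCC2)n1`. We write the whole step out, with its labels, as `C[n:7]1[n:6][n:1][c:3](C2CCCC2)[n:4]1>>C[N-:7][N+:4]#[C:3]C1CCCC1.[N:6]#[N:1]`.

As drawn, from left to right, this step is a loss of dinitrogen from a 2,5-disubstituted tetrazole to a nitrile imine.

Two ring bonds break, C3-N1 and N7-N6. N6 and N1 leave as `[N:6]#[N:1]`, and N7, N4 and C3 stay joined in `C[N-:7][N+:4]#[C:3]C1CCCC1`. In the drawn products, N6-N1 and C3-N4 are triple bonds.

Now let us think through what the forecaster made of these structures. The forecaster reasoned that the cost would be the ring's lost stabilization plus the stretching of two sigma bonds. The emerging triple bond between N6 and N1 would pay back only part of that at the transition state. The cyclopentyl group should give only weak support at C3, and the methyl group should give only modest support at N7. The forecaster judged the barrier from these costs. The forecaster thought N7-N6 intrinsically weaker than C3-N1, so it expected N7-N6 to lead and C3-N1 to lag. Stretching C3-N1 first would put positive charge on carbon with little help. Both bonds should still break through a single transition state, in one stage, with no hidden intermediate. The products should lie clearly uphill in electronic energy, so the transition state should sit late, with both bonds stretched and the dinitrogen unit nearly formed.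

Now we turn to the calculation. The level is B3LYP-D3(BJ)/def2-SVP in the gas phase and the energies are given in electronic energy, unless something else is named; a barrier is counted from the minimum at the reactant end of the path. By bond order is meant the Wiberg bond order in the IAO basis, by charge the IAO charge.

Take C3-N1 and N7-N6 at a point on the climb. At 24% of the stretch of the path in which the bonds change the electronic energy at B3LYP-D3(BJ)/def2-SVP in the gas phase is 29.0 kcal/mol above the minimum at the reactant end of the path, with C3-N1 at 1.41 Å (bond order 1.13), N7-N6 at 1.79 Å (0.79).

Do these two bonds change together or one after the other? The blind forecast that N7-N6 would change before C3-N1 along the path has the numbers leaning its way: they put N7-N6 ahead, though not by enough on every measure for a firm call. On the shape of the path, the forecast that the path would run in one stage holds: the path runs in one stage.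

Where does the transition state lie? The transition state comes at 55% of the stretch of the path in which the bonds change. At the saddle point we return to C3-N1 and N7-N6. At 55% of the stretch of the path in which the bonds change the electronic energy at B3LYP-D3(BJ)/def2-SVP in the gas phase is 44.0 kcal/mol above the minimum at the reactant end of the path, with C3-N1 at 1.83 Å (bond order 0.51), N7-N6 at 2.12 Å (0.36). The blind forecast that the transition state would be late holds: judged by how far the bond changes have come at the transition state, 68% on average (under 40% early, over 60% late), the transition state is late; the per cent of the stretch says where it lies on the way, which is another measure.

How high is the barrier? The calculation gives a 50.5 kcal/mol barrier in electronic energy above the minimum at the reactant end of the path at ωB97M-V/def2-TZVP//B3LYP-D3(BJ)/def2-SVP in the gas phase. Beside it stands a 44.0 kcal/mol barrier in electronic energy above the minimum at the reactant end of the path at B3LYP-D3(BJ)/def2-SVP in the gas phase. The blind forecast of 42.0 kcal/mol for the barrier in electronic energy above the minimum at the reactant end of the path at B3LYP-D3(BJ)/def2-SVP in the gas phase lies 2.0 kcal/mol under the calculated value and counts as a hit.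

The point at 55% of the stretch of the path in which the bonds change is not the path's end: its energy stands 18.9 kcal/mol above the minimum at the product end of the path. The step carries a reaction energy in electronic energy between the minima at the two ends of the path at B3LYP-D3(BJ)/def2-SVP in the gas phase that comes to 25.1 kcal/mol.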